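How do the bonds change in `CC[C:6](=[O:8])[SiH3:3]>>CC[C:6][O:8][SiH3:3]`, and what do I allow for when I read the barrier of this step?

One bond has to be made and one has to be broken: Si3-O8 forms, and Si3-C6 breaks. The step drawn here, read from left to right, is a 1,2-shift of silicon from carbon to oxygen in an acylsilane.

Let us start with the reactant and take its reacting atoms one at a time. C6 is the carbonyl carbon, and it has three partners: the ethyl group, O8 through a double bond, and Si3 through a single bond. O8 has no partner besides C6. Si3 carries three hydrogens, and its fourth bond is the one to C6. The molecule is neutral, with no formal charge on any atom.

Now read the connections in order. In the reactant, Si3 and O8 are both attached to C6 and are not bonded to each other, and the chain of reacting atoms runs O8, C6, Si3, with C6 in the middle. In the product the chain runs C6, O8, Si3, with O8 in the middle. A third bond changes as well: C6-O8 drops to a single bond. None of the bonds in the ethyl group changes, and the three hydrogens stay on Si3. The step takes one molecule to one isomer, with the same atoms on both sides.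

What is new in the product is the Si3-O8 single bond. O8 now bears two single bonds, and C6 now bears two bonds, to the ethyl group and to O8, which makes it a carbene carbon as drawn, with no formal charge.

Counted from the reactant at its lowest located minimum: electronic energies, gas phase, geometries from B3LYP-D3(BJ)/def2-SVP throughout. 36.3 kcal/mol at B3LYP/def2-SVP, 37.0 kcal/mol at B3LYP-D3(BJ)/def2-SVP: this step's barrier moves by +0.7 kcal/mol between the two. In its class, 81 steps computed alike, the same change comes to +1.3 kcal/mol in the median and to between +0.6 kcal/mol and +2.1 kcal/mol in eight of ten: this step lies inside that span. For a next step of this class computed alike: add the class's median to the barrier at B3LYP/def2-SVP and allow for 0.8 kcal/mol: in eight of ten or more of these steps the sum lay that near the barrier at B3LYP-D3(BJ)/def2-SVP. On this step itself 36.3 kcal/mol with the median added gives 37.6 kcal/mol, 0.6 kcal/mol from the 37.0 kcal/mol at B3LYP-D3(BJ)/def2-SVP: within that allowance; without the median added the miss is 0.7 kcal/mol; this step is itself among the 81 steps counted.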